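Before any number, what can be read off the drawing? In `O=[C:8]=[CH:5]F` the fluorine sits on C5, and C5 is double-bonded to C8, which also carries a doubly bonded oxygen. In `[O:6]=[CH:4]C1OCCO1` C4 is double-bonded to O6 and carries a ring holding two further oxygen atoms. The product `O=[C:8]1[O:6][C@@H:4](C2OCCO2)[C@@H:5]1F` holds a four-membered ring. Two bonds form, C5-C4 and C8-O6, while C5-C8 drops to a single bond and C4-O6 drops to a single bond.

That much is certain. What has to be known is everything else: whether anything stops along the way, which new bond comes first, where the transition state stands, and how high it lies.

The forecaster reasoned that no intermediate should survive, and it pictured the path as a single stage. It argued that C8 should be the electrophilic carbon and O6 the nucleophilic atom. The forecaster concluded that the C8-O6 contact should develop first and that C5-C4 would close later. It reasoned that a partial separation of charge would carry the system a fair way along, and it judged the transition state to be central. The forecaster thought the fluorine on C5 should lower the barrier. It thought the ring on C4 should weaken O6 slightly as a donor. The forecaster assumed an addition that would be accessible but not easy, and it named a figure for that barrier.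

Each of these claims can be tested, but only once the terms are fixed. Barriers are counted from the complex of the two partners; unless something else is named they are given in electronic energy, in the gas phase, at B3LYP-D3(BJ)/def2-SVP. The bond orders are of Wiberg's kind, in the IAO basis.

What do the two contacts look like on the climb? 25% into the stretch of the path in which the bonds change, the electronic energy at B3LYP-D3(BJ)/def2-SVP in the gas phase stands at 13.6 kcal/mol above the complex of the two partners; C5-C4 is 2.41 Å long (bond order 0.18), C8-O6 is 1.97 Å long (0.27).

Next, the question of place: where along the path is the summit? The transition state lies at 30% of the stretch of the path in which the bonds change. The blind forecast that the transition state would be central does not hold: judged by how far the bond changes have come, the transition state is early.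

How high is that summit? The calculation finds a barrier of 14.1 kcal/mol in electronic energy above the complex of the two partners at B3LYP-D3(BJ)/def2-SVP in the gas phase. Beside it stands a barrier of 15.7 kcal/mol in electronic energy above the complex of the two partners at ωB97M-V/def2-TZVP//B3LYP-D3(BJ)/def2-SVP in the gas phase. Concerning the height, the blind forecast of 24.0 kcal/mol for the barrier in electronic energy above the complex of the two partners at B3LYP-D3(BJ)/def2-SVP in the gas phase was 9.9 kcal/mol too high.

Do the two new bonds change one after the other? Each has a midpoint that can be located on the path. C8-O6 reaches half of its change at 39% of the stretch of the path in which the bonds change. C5-C4 reaches half of its change at 45% of that stretch. The blind forecast that C8-O6 would change before C5-C4 along the path has the numbers leaning in its favour: they put C8-O6 ahead, though not by enough on every measure for a firm call.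

A sceptic still has to ask whether the path pauses anywhere. As for its form, the forecast that the path would run in one stage holds: along the path the bonds change in one stage.

One thing remains to inspect, the ring close to the product end. 99% into the stretch of the path in which the bonds change, the electronic energy at B3LYP-D3(BJ)/def2-SVP in the gas phase stands at 27.4 kcal/mol below the complex of the two partners; C5-C4 is 1.59 Å long (bond order 0.92), C8-O6 is 1.39 Å long (0.97).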